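The bonds that have to be broken in `O=[N+]([O-])c1cccc([C:7]2=[CH:5][C@H:3]3O[C@@H:8]2[CH:1]=[CH:9]3)c1>>O=[N+]([O-])c1cccc(-[c:7]2[cH:5][cH:3]o[cH:8]2)c1.[CH:9]#[CH:1]` are C3-C9 and C8-C1, and what has to be made is a further bond between atoms already joined, at C3-C5, C7-C8 and C1-C9. The step drawn here, read from left to right, is a retro-Diels-Alder loss of an alkyne from a 7-oxanorbornadiene to a furan.

The reactant is a bicycle with two bridgehead carbons, C3 and C8, each bearing one hydrogen. Three bridges join these two atoms. One is a single oxygen atom, bonded to both C3 and C8. Another is the two-carbon unit of C5 and C7, joined by a double bond, with C5 bonded to C3 and C7 bonded to C8. The third is the two-carbon unit of C1 and C9, also joined by a double bond, with C9 bonded to C3 and C1 bonded to C8. The oxygen bridge and either carbon bridge make up a five-membered ring, and the two carbon bridges with the bridgeheads make up a six-membered ring. C1, C9 and C5 each bear one hydrogen. C7 bears a phenyl ring, and that ring carries a nitro group meta to the bond to C7, with a formal positive charge on its nitrogen and a formal negative charge on one of its oxygens. The phenyl ring with its nitro group and the two carbon-oxygen bonds at the bridge remain as drawn in the reactant. C3-C5 and C7-C8 each rise to a double bond and C5-C7 drops to a single bond, which gives the furan `O=[N+]([O-])c1cccc(-[c:7]2[cH:5][cH:3]o[cH:8]2)c1`: the ring of the oxygen, C3, C5, C7 and C8 has a double bond on each side of the oxygen, and C7 bears the phenyl ring. C1-C9 rises to a triple bond, and C1 and C9 leave as `C#C`, each with one hydrogen.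

Both barriers count from the reactant at its lowest located minimum, at B3LYP-D3(BJ)/def2-SVP, with geometries and harmonic frequencies of that level, as an ideal gas at 298.15 K and 1 atm; in this class one molecule passes through the saddle point. Added here are the changes in zero-point energy and thermal enthalpy and the entropy term, which is minus the temperature times the change in entropy. In electronic energy 36.8 kcal/mol, in free energy 32.9 kcal/mol: this reaction's correction comes to -3.9 kcal/mol. One molecule keeps its translation and nearly all its rotation: the entropy term alone comes to -1.3 kcal/mol. 196 reactions counted for the class: a median correction of -3.8 kcal/mol, four in five between -4.4 kcal/mol and -3.0 kcal/mol; here it lies inside that range. For a further reaction of the class: its electronic barrier less 3.8 kcal/mol, margin 0.8 kcal/mol: enough in at least four of five counted reactions. For this reaction the median correction gives 33.0 kcal/mol, the computed barrier 32.9 kcal/mol: a gap of 0.1 kcal/mol, inside the margin.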